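`Clc1ccc(/[CH:7]=[S+:1]/[O-:4])cc1.C[C:5]#[C:9]C=O`

The bonds to make are C7-C5 and O4-C9, in this reaction as drawn: `Clc1ccc(/[CH:7]=[S+:1]/[O-:4])cc1.C[C:5]#[C:9]C=O>>C[C:5]1=[C:9](C=O)[O:4][S:1][C@@H:7]1c1ccc(Cl)cc1`. Nothing is drawn as breaking outright. C7-S1 drops to a single bond. C5-C9 is a triple bond in the alkyne and a double bond in the ring. S1 and O4 stay joined on both sides of the drawing. As drawn, from left to right, this step is a 1,3-dipolar cycloaddition of a sulfine (a thiocarbonyl oxide) to an alkyne.

The left-hand molecule is a sulfine with a chlorine on its benzene ring, para to C7. It has a formal plus on S1 and a formal minus on O4, and the ring on the right has neither. The right-hand molecule is a short alkyne, with a methyl group on C5 and an aldehyde group on C9. The drawing pairs C7 with the methyl-bearing C5 and O4 with the aldehyde-bearing C9. The sulfine brings three atoms and the alkyne two, so a ring of five atoms closes. Trace it by hand: C7 to C5, C5 to C9, C9 to O4, O4 to S1, S1 back to C7. C7 keeps its hydrogen and its benzene ring and gains C5, which gives it four different neighbours.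

What the structures leave open is the height of the climb and the state of the two new bonds along it. Throughout, energies are given in electronic energy at B3LYP-D3(BJ)/def2-SVP in the gas phase, unless something else is named, and a barrier is counted from the complex of the two partners. For the bonds, the bond orders are of Wiberg's kind, in the IAO basis and the charges are IAO charges.

Take the atom pairs C7-C5 and O4-C9: at 25% of the stretch of the path in which the bonds change the electronic energy at B3LYP-D3(BJ)/def2-SVP in the gas phase is 14.0 kcal/mol above the complex of the two partners, with C7-C5 at 2.33 Å (bond order 0.21), O4-C9 at 2.30 Å (0.15).

Where does the transition state lie? The transition state lies at 37% of the stretch of the path in which the bonds change. How high does the path go? The calculation finds a barrier in electronic energy above the complex of the two partners at B3LYP-D3(BJ)/def2-SVP in the gas phase that comes to 15.8 kcal/mol. Beside it stands a barrier in electronic energy above the complex of the two partners at ωB97M-V/def2-TZVP//B3LYP-D3(BJ)/def2-SVP in the gas phase that comes to 22.8 kcal/mol. How far have the two forming bonds come at the transition state? The two forming bonds have made 31% of their change in bond order at the transition state, on average: by that measure (under 40% early, over 60% late) it is early; where it lies on the way, in per cent of the stretch, is another measure.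

Back to C7-C5 and O4-C9 on the other side of the transition state: at 98% of the stretch of the path in which the bonds change the electronic energy at B3LYP-D3(BJ)/def2-SVP in the gas phase is 31.5 kcal/mol below the complex of the two partners, with C7-C5 at 1.57 Å (bond order 0.95), O4-C9 at 1.42 Å (0.98). At 98% of that stretch the path is not yet at its end: the energy there lies 23.6 kcal/mol above the minimum at the product end of the path. The step has a reaction energy of -55.1 kcal/mol in electronic energy between the minima at the two ends of the path at B3LYP-D3(BJ)/def2-SVP in the gas phase. The def2-SVP basis is too small for the bonds of oxidised sulfur. B3LYP-D3(BJ)/def2-SVP puts this step's reaction energy too low: on the same geometries ωB97M-V/def2-TZVP gives -47.7 kcal/mol.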